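We put the whole step on the board: `[Rh+2:2]<-1<-2<-3<-4(<-[n:3]5c(nnc6c5cncc6)-c5ccnc[cH:5]5)(<-[c]5([c]1(C)[c]4([c-]3(C)[c]25C)C)C)[O:6]C(=[O:1])C(C)(C)C>>[Rh+2:2]1<-2<-3<-4<-5(<-[n:3]6c(-c7ccnc[c:5]17)nnc1ccncc16)(<-[c-]1(C)[c]5(C)[c]2(C)[c]3([c]14C)C)<-[O:6]=C(C(C)(C)C)[OH:1]`. We begin at the outer edge, at the lone nitrogen of the pyridine ring in the fused pair. We walk across that six-membered ring into its partner, a six-membered ring holding three nitrogens, and from there N3 takes us onto Rh2. The carbon beside N3 carries a second pyridine, attached through the ring carbon opposite its nitrogen. C5 is the neighbour of that attachment point on this second ring, and it bears H5. In the starting complex Rh2 bears pentamethylcyclopentadienyl and pivalate. The carboxylate reaches the metal through O6, and its carbonyl oxygen O1 points away from Rh2. The step is a carbon-hydrogen cleavage at rhodium in which a bound carboxylate takes the hydrogen. As drawn, Rh2-C5 and H5-O1 form, and C5-H5 breaks. The final drawing therefore contains a new ring of five atoms: Rh2, N3, the two carbons of the link, and C5. O1 now carries the former H5, and O6 is the carbonyl oxygen on the metal. Energies and coordinates were obtained with OrbMol v2, which is a neural network potential. The drawing leaves it out, but at the start C5 is in contact with Rh2.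

Now we ask what the drawing leaves open. How far has C5 come toward the metal at the top of the barrier? At the top of the barrier Rh2-C5 reads 2.23 Å; it is 2.61 Å in the starting form and 2.05 Å in the final form. Where does H5 sit at that moment, between C5 and O1? C5-H5 is 1.10 Å in the starting form and 1.32 Å at the top of the barrier. H5-O1 is 1.34 Å at the top of the barrier and 0.98 Å in the final form. Does H5 cross in a line or along a bent path? At the top of the barrier the angle C5-H5-O1 comes to 165°. Does O6 keep its hold on the metal while all this happens? Rh2-O6 passes from 2.04 Å through 2.09 Å at the top of the barrier to 2.16 Å. What angles does Rh2 present to C5 as the new ring forms? The angle N3-Rh2-C5 is 76° at the top of the barrier and 78° in the final form. The angle O6-Rh2-C5 measures 101° at the top of the barrier.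

We turn now to the energy column on the board. OrbMol v2 imitates ωB97M-V/def2-TZVPD; a small network trained at this level on similar steps corrected its electronic energies. We write down the convention beside the column. Barriers start from the starting minimum, as gas-phase electronic energy. We read a climb of 6.1 kcal/mol to the saddle point. One initial conformer underlies the barrier. The second minimum sits 10.8 kcal/mol below the first. The board then carries a barrier that comes to 16.9 kcal/mol for the way back.

Before we put the pen down, we add our footnotes. Electronic energies hold no zero-point energy, and a hydrogen moves in this step. The whole is a cation with one charge, treated without a counterion. Opening the carboxylate chelate comes before this step and is not in the barrier. This is a single step of the cycle, from a complex treated as already formed.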